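The question is how far along its path the saddle point of this step lies, and where that place stands among the steps of its class. The answer starts from the groups drawn on and next to the reacting atoms in `C/[N+:2]([CH2-:4])=[CH:8]/C#N.C[C:3]#[C:5]C#N>>C[N:2]1[CH2:4][C:5](C#N)=[C:3](C)[C@H:8]1C#N`. In the ylide, `[CH2-:4]/[N+:2](C)=[CH:8]\C#N`, N2 stands between C4 and C8; it carries a methyl group of its own and the formal positive charge. C4 is a methylene end with two hydrogens and the formal negative charge. C8 holds one hydrogen and a cyano group and is joined to N2 by the drawn double bond. In the alkyne, `C[C:3]#[C:5]C#N`, C3 and C5 are the two carbons of the triple bond: C3 bears a methyl group and C5 a cyano group. The two ends of each partner therefore differ as drawn, with a cyano group on one end of the ylide and on one end of the alkyne. As drawn, from left to right, this step is a 1,3-dipolar cycloaddition of an azomethine ylide to an alkyne.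

Two bonds form. C8-C3 joins the cyano-bearing end of the ylide to the methyl-bearing carbon of the alkyne, and C4-C5 joins the methylene end of the ylide to the cyano-bearing carbon of the alkyne. No bond is marked as breaking. C3-C5 is a triple bond in the alkyne and a double bond in the product, and N2-C8 is a double bond in the ylide and a single bond in the product. The product, `C[C:3]1=[C:5](C#N)[CH2:4][N:2](C)[C@@H:8]1C#N`, is a five-membered ring made up of N2, C4, C5, C3 and C8. Three of these ring atoms come from the ylide and two from the alkyne. In the product, N2 is a neutral amine nitrogen that still carries its methyl group, and the formal charges of the ylide are gone. C4 is a ring methylene between N2 and C5. C5 holds its cyano group and C3 its methyl group, and these two carbons share the double bond of the ring. C8 is a stereocentre, bonded to N2, C3, its cyano group and one hydrogen. Both cyano groups and both methyl groups stay on the atoms that bore them in the reactants.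

Counted from the complex of the two partners, the energies are electronic, at B3LYP-D3(BJ)/def2-SVP in the gas phase; how far a bond has come is measured by the share made of its change in Wiberg bond order from end to end of the path. The barrier comes to 10.5 kcal/mol, the reaction energy to -58.4 kcal/mol. The saddle point has C8-C3 at 2.38 Å (bond order 0.25) and C4-C5 at 2.43 Å (bond order 0.21). There the two forming bonds have come 23% of their way on the mean; in its class, 123 steps computed alike, the median is 21% and eight of ten lie between 15% and 23%: this step lies at the upper edge of that span. Cut in two at their median reaction energy, -67.2 kcal/mol, these steps part so: the more downhill half has its saddle points at a median of 19%, the other half at 22%: in this class the bonds have come less far at the saddle points of the more downhill steps; this step is of the less downhill half. Its class beside two others computed alike, in the order of their median reaction energies; each gives that median and the median of how far the bonds have come at the saddle points: this step's class, 123 steps: -67.2 kcal/mol, 21%; a loss of carbon dioxide from a beta-lactone ([2+2] cycloreversion to an alkene), 142 steps: -14.7 kcal/mol, 59%; a loss of carbon monoxide from a pyrrole-2,3-dione to an imidoylketene, 49 steps: +39.7 kcal/mol, 75%. At the more reliable ωB97M-V/def2-TZVP the median reaction energy for the loss of carbon monoxide from a pyrrole-2,3-dione to an imidoylketene would be about +31 kcal/mol in place of +39.7 kcal/mol.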